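The bonds to be made and broken can be read off the labelled reaction `COC[C@@H:8](C)[CH2:2][O:3][CH:9]=[O:7]>>COC[C:8](C)=[CH2:2].[O:3]=[CH:9][OH:7]`. As drawn, from left to right, this step is an ester pyrolysis (syn elimination of an acid from a carboxylic or carbonic ester). H8-O7 forms, while H8-C8 and C2-O3 break. The reactant `COC[C@@H:8](C)[CH2:2][O:3][CH:9]=[O:7]` is the formate ester of a branched alcohol that also holds an ether group. Its formyl carbon C9 bears one hydrogen, the carbonyl oxygen O7 and the ester oxygen O3. O3 links C9 to the methylene carbon C2, and C2 is bonded to the tertiary carbon C8. C8 carries four different substituents, namely H8, a methyl group, a methoxymethyl group and C2, and it is drawn as the one stereocentre of the molecule. The reacting hydrogen H8 therefore stands on the carbon next to the one that holds the ester oxygen, and O7 is the atom that takes it up. The methyl and methoxymethyl groups stay outside the list of changing bonds, and the ether oxygen keeps both its bonds to carbon. At the saddle point the reacting atoms form a ring of six atoms: C8, C2, O3, C9, O7 and H8. C8-C2 rises to a double bond, which gives the alkene `[CH2:2]=[C:8](C)COC`; its C8 bears the methyl and methoxymethyl groups and is a stereocentre no more. O3-C9 rises to a double bond and C9-O7 drops to a single bond, which gives formic acid `[O:3]=[CH:9][OH:7]`, with the former H8 on O7. Gas phase, electronic energies, barriers from the reactant at its lowest located minimum; the geometries come from B3LYP-D3(BJ)/def2-SVP. -2.5 kcal/mol: by so much this step's barrier moves from B3LYP-D3(BJ)/def2-SVP, 50.4 kcal/mol, to B3LYP-D3(BJ)/def2-TZVP, 47.9 kcal/mol. Its class, 151 steps computed alike, has a median of -1.1 kcal/mol for that change, with eight of ten from -1.7 kcal/mol to 0.0 kcal/mol: this step lies under the lower end of that span. The barrier at B3LYP-D3(BJ)/def2-SVP with the class's median added came within 1.1 kcal/mol of the barrier at B3LYP-D3(BJ)/def2-TZVP in eight of ten or more of these steps: allow for as much on a next step of the class. On this step itself 50.4 kcal/mol with the median added gives 49.3 kcal/mol, 1.4 kcal/mol from the 47.9 kcal/mol at B3LYP-D3(BJ)/def2-TZVP: outside that allowance; with nothing added the two barriers lie 2.5 kcal/mol apart; this step is itself among the 151 steps counted.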